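`[CH:5]#[N+:7][CH2-:3].COC(OC)[C:6]#[CH:1]`

What happens to the barrier when the group on C6 of the alkyne is dimethoxymethyl in one reaction and 4-(methoxycarbonyl)phenyl in the other?

Let us take it slowly and begin with the drawing. The first reaction is `[CH:5]#[N+:7][CH2-:3].COC(OC)[C:6]#[CH:1]>>COC(OC)[C:6]1=[CH:1][CH:5]=[N:7][CH2:3]1`. The second uses the same partner `[CH:5]#[N+:7][CH2-:3]` and swaps the alkyne for `[CH:1]#[C:6]c1ccc(C(=O)OC)cc1`. In both alkynes one end, C1, carries a hydrogen, and the other end, C6, carries the group we are changing. Look at what that group puts next to C6. In the dimethoxymethyl member it is a saturated carbon holding two methoxy groups and a hydrogen. In the other member it is a benzene ring with an ester group at the para position. On the partner, C5 is bonded to N7, and N7 is bonded to the methylene end C3. Two bonds form: C5-C1 and C3-C6. The product holds a five-membered ring. The change therefore sits directly on an atom that gains a bond.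

Before any calculation, a forecaster reasoned that C3 would be the nucleophilic end of the dipole (probably a mistake, as in this nitrile ylide that end is usually taken to be C5) and that the alkyne's readiness to accept electron density would control the reaction. The forecaster expected the aryl ring to lower the accepting orbital of the alkyne and to spread negative charge from C6 onto the ester group. The dimethoxymethyl group should offer no conjugating system, and its oxygens should help by induction alone. The forecaster concluded that the 4-(methoxycarbonyl)phenyl member would have the lower barrier, and it guessed a size for the gap.

Unless something else is named, an energy here is an electronic energy at ωB97M-V/def2-TZVP on geometries from B3LYP-D3(BJ)/def2-SVP in the gas phase, and a barrier is counted from the separated molecules. The blind forecast that the 4-(methoxycarbonyl)phenyl member would have the lower barrier does not hold: the barrier in electronic energy above the separated molecules at ωB97M-V/def2-TZVP//B3LYP-D3(BJ)/def2-SVP in the gas phase for the 4-(methoxycarbonyl)phenyl member, 8.0 kcal/mol, is higher than that for the dimethoxymethyl member, 6.3 kcal/mol. As for the size of the gap, the blind forecast of 3.0 kcal/mol for the gap by which the 4-(methoxycarbonyl)phenyl member would lie below the other, both barriers taken in electronic energy above the separated molecules at ωB97M-V/def2-TZVP//B3LYP-D3(BJ)/def2-SVP in the gas phase, came out 4.7 kcal/mol too large. Put as one plain comparison, the barrier in electronic energy above the separated molecules at ωB97M-V/def2-TZVP//B3LYP-D3(BJ)/def2-SVP in the gas phase of the 4-(methoxycarbonyl)phenyl member lies 1.7 kcal/mol above that of the dimethoxymethyl member.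

Now let us look inside the two transition states. The charges are IAO charges and the bond orders are of Wiberg's kind, in the IAO basis, at B3LYP-D3(BJ)/def2-SVP. The transition state is early in both members. The group stands on C6. The bond to ask about next is C3-C6, then C5-C1 at the other end of the alkyne. At the transition state of the dimethoxymethyl member, C5-C1 and C3-C6 are about equally far along. Across the pair, the two members are about the same in the share of its change in bond order that C5-C1 has made, the share of its change in bond order that C3-C6 has made, the charge on C3 and the charge on C1, all at the transition state.

The contrast lies on two other atoms. At C6, the carbon that bears the group, the charge on C6 at the transition state of the 4-(methoxycarbonyl)phenyl member, -0.07 e, is more positive than that at the transition state of the dimethoxymethyl member, -0.10 e. At C5, the partner's carbon that bonds to C1, the charge on C5 at the transition state of the 4-(methoxycarbonyl)phenyl member, -0.10 e, is more positive than that at the transition state of the dimethoxymethyl member, -0.13 e.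

Then there is the end of the path, the product. For that step as a whole, the reaction energy in electronic energy between the separate, relaxed molecules of the two sides at ωB97M-V/def2-TZVP//B3LYP-D3(BJ)/def2-SVP in the gas phase for the dimethoxymethyl member, -98.6 kcal/mol, is lower than that for the 4-(methoxycarbonyl)phenyl member, -96.0 kcal/mol. Last comes a second pair of barriers: the barrier in electronic energy above the separated molecules at B3LYP-D3(BJ)/def2-SVP in the gas phase for the dimethoxymethyl member, 3.5 kcal/mol, is lower than that for the 4-(methoxycarbonyl)phenyl member, 4.7 kcal/mol.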